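`O=C1CC[N+:2](=[CH2:1])[N-:3]1.C/[CH:5]=[CH:4]/[N+](=O)[O-]`

The forecaster pictured at once a strongly polarised dipole over C1, N2 and N3 opposite a strongly activated alkene. The step as drawn is `O=C1CC[N+:2](=[CH2:1])[N-:3]1.C/[CH:5]=[CH:4]/[N+](=O)[O-]>>C[C@H:5]1[N:3]2C(=O)CC[N:2]2[CH2:1][C@@H:4]1[N+](=O)[O-]`. The step drawn here, read from left to right, is a 1,3-dipolar cycloaddition of an azomethine imine to an alkene. In this step, partner A is `[CH2:1]=[N+:2]1CCC(=O)[N-:3]1`, which bears C1, N2 and N3, and partner B is `C/[CH:5]=[CH:4]/[N+](=O)[O-]`, which bears C4 and C5.

In partner A, C1 is the exocyclic methylene carbon, N2 is the positively charged ring nitrogen, and N3 is the negatively charged ring nitrogen joined to the carbonyl carbon. In partner B, C4 carries the nitro group and C5 carries the methyl group. C1-C4 and N3-C5 are the two bonds that form. C1-N2 drops to a single bond, and so does C4-C5.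

The forecaster reasoned that the nitro group would make the alkene electron poor and would concentrate electrophilic character on C5. The acyl group should drain some density from N3, but that anionic end should still supply the main nucleophilic push. The forecaster argued that the joining of N3 to C5 and of C1 to C4 would suit this polar picture. It expected the N3-C5 contact to dominate the transition state, with that bond the shorter of the two and C1-C4 staying long. The methyl group on C5 should add some resistance and should lengthen N3-C5 slightly. The forecaster expected the polarised dipole and the activated alkene to hold the barrier down. Charge neutralisation should have begun only slightly at the saddle point, and the forecaster concluded that the transition state would be early.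

The calculated path comes next. What follows is electronic energy at ωB97M-V/def2-TZVP on geometries from B3LYP-D3(BJ)/def2-SVP in the gas phase, with each barrier counted from the separated molecules, wherever nothing else is named. The path has a single stage. The account of the climb starts with a 12.9 kcal/mol barrier above the complex of the two partners, in electronic energy at ωB97M-V/def2-TZVP//B3LYP-D3(BJ)/def2-SVP in the gas phase. Alongside it stands a 2.0 kcal/mol barrier above the separated molecules, in electronic energy at M06-2X/def2-TZVP//B3LYP-D3(BJ)/def2-SVP in the gas phase. The reference figure is a 1.2 kcal/mol barrier above the separated molecules, in electronic energy at ωB97M-V/def2-TZVP//B3LYP-D3(BJ)/def2-SVP in the gas phase. The blind forecast of 12.0 kcal/mol for the barrier in electronic energy above the separated molecules at ωB97M-V/def2-TZVP//B3LYP-D3(BJ)/def2-SVP in the gas phase lies 10.8 kcal/mol over the calculated value. The overall balance of the step is a -44.8 kcal/mol reaction energy between the separate, relaxed molecules of the two sides, in electronic energy at ωB97M-V/def2-TZVP//B3LYP-D3(BJ)/def2-SVP in the gas phase.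

What does the saddle point cost each molecule? The step demands 10.9 kcal/mol of electronic energy to distort partner A into its transition-state shape at B3LYP-D3(BJ)/def2-SVP in the gas phase. It also demands 12.9 kcal/mol of electronic energy to distort partner B into its transition-state shape at B3LYP-D3(BJ)/def2-SVP in the gas phase. Against these costs stands an electronic interaction energy of -27.8 kcal/mol between the two distorted partners at the transition state at B3LYP-D3(BJ)/def2-SVP in the gas phase.

The geometry of the forming ring comes next. The optimised structure has C1-C4 measuring 2.27 Å at the transition state. The forecast of 2.55 Å for C1-C4 is 0.28 Å longer than the calculated value. The same structure has N3-C5 measuring 2.00 Å. The forecast of 2.10 Å for N3-C5 is 0.10 Å longer than the calculated value and counts as a hit. The path ends with C1-C4 measuring 1.54 Å at the product end of the path and N3-C5 measuring 1.44 Å.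

On the orbital side, the gap from the HOMO of partner B to the LUMO of partner A at B3LYP-D3(BJ)/def2-SVP, 6.3 eV, is larger than the gap from the HOMO of partner A to the LUMO of partner B at B3LYP-D3(BJ)/def2-SVP, 3.8 eV. Bond orders are Wiberg bond orders in the IAO basis and charges are IAO charges, at B3LYP-D3(BJ)/def2-SVP. Across the two molecules, partner A has given up 0.14 e of charge at the transition state, and partner B has taken up 0.14 e of charge at the transition state.

How far have the bonds come? The new contacts carry a C1-C4 bond order of 0.32 at the transition state and an N3-C5 bond order of 0.44. The two bonds of the old skeleton carry a C1-N2 bond order of 1.43 and a C4-C5 bond order of 1.36. On the scale of the whole path, C1-C4 has covered 32% of the way to its product bond order, and N3-C5 has covered 43% of the way to its product bond order. The two forming bonds have made 37% of their change in bond order on average, and the calculation adds a synchronicity of 0.84 at the transition state. The blind forecast that the transition state would be early holds: this is an early transition state.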